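`CS(=O)(=O)[C:6]([CH:5]=[CH2:7])=[CH2:2].c1cc(C[CH:9]=[O:1])co1`

Which groups sit on or next to the reacting atoms? A methanesulfonyl group stands on C6, which is joined to the methylene end C2 and to C5, and C5 carries the methylene end C7. In the other molecule, the aldehyde carbon C9 bears O1 and a methylene group that links it to a furan ring. The reaction as drawn is `CS(=O)(=O)[C:6]([CH:5]=[CH2:7])=[CH2:2].c1cc(C[CH:9]=[O:1])co1>>CS(=O)(=O)[C:6]1=[CH:5][CH2:7][C@@H:9](Cc2ccoc2)[O:1][CH2:2]1`.

What changes in the drawing? Two bonds form, C7-C9 and C2-O1, and a ring of six atoms closes. C5-C6 rises to a double bond, and C7-C5, C6-C2 and C9-O1 each drop to a single bond.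

The step drawn here, read from left to right, is a hetero-Diels-Alder reaction of a diene with a heterodienophile.

How hard should the climb be? The forecaster reasoned that the sulfonyl group drew electron density out of the diene. The forecaster judged the aldehyde electron-poor too. Neither partner should then offer a high-lying filled orbital to the other. That poor match should make the barrier high. With no Lewis acid present, nothing should lower it.

How much energy should the step release? The forecaster reasoned that two pi bonds were traded for two sigma bonds. The forecaster thought that a carbonyl pi bond was strong. The gain should then stay below that of an all-carbon case. The forecaster expected a moderately downhill step.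

How high is the saddle point? The setting, unless another is named: electronic energy, ωB97M-V/def2-TZVP//B3LYP-D3(BJ)/def2-SVP, the gas phase, with a barrier measured from the separated molecules. The transition state computed for this step is the exo one. The calculation gives a barrier of 21.0 kcal/mol in electronic energy above the separated molecules at ωB97M-V/def2-TZVP//B3LYP-D3(BJ)/def2-SVP in the gas phase. The blind forecast of 27.0 kcal/mol for the barrier in electronic energy above the separated molecules at ωB97M-V/def2-TZVP//B3LYP-D3(BJ)/def2-SVP in the gas phase proved 6.0 kcal/mol too high.

Where else can the count begin? The other starting point is the complex of the two partners, the minimum at the reactant end of the path. The climb from there comes out as a barrier of 26.8 kcal/mol in electronic energy above the complex of the two partners at ωB97M-V/def2-TZVP//B3LYP-D3(BJ)/def2-SVP in the gas phase. The distance between the two zeros can also be read at the level of the geometries. Counted from the complex of the two partners the barrier in electronic energy at B3LYP-D3(BJ)/def2-SVP in the gas phase is 7.2 kcal/mol higher than counted from the separated molecules. The depth of the complex is no sharp number here: in a double-zeta basis close partners borrow each other's basis functions, and that lowers both the complex and the transition state by a few kcal/mol against the separated molecules.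

What do other levels make of the same geometries? The barrier in electronic energy above the separated molecules in the gas phase, always with the saddle point and the minima on both sides as optimised at B3LYP-D3(BJ)/def2-SVP, comes to 16.1 kcal/mol at B3LYP-D3(BJ)/def2-SVP, 14.4 kcal/mol at B3LYP-D3(BJ)/6-31G(d), 16.3 kcal/mol at PBE0-D3(BJ)/def2-TZVP and 21.0 kcal/mol at ωB97M-V/def2-TZVP. Now the shifts, one at a time. Set against B3LYP-D3(BJ)/def2-SVP, B3LYP-D3(BJ)/6-31G(d)//B3LYP-D3(BJ)/def2-SVP lowers the barrier, counted from the separated molecules, by 1.7 kcal/mol; both barriers are in electronic energy in the gas phase. Set against B3LYP-D3(BJ)/def2-SVP, PBE0-D3(BJ)/def2-TZVP//B3LYP-D3(BJ)/def2-SVP moves the barrier, counted from the separated molecules, by 0.2 kcal/mol: the two values count as about the same; both barriers are in electronic energy in the gas phase.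

Where does the step lead? The optimised path has a reaction energy of -22.2 kcal/mol in electronic energy between the minima at the two ends of the path at B3LYP-D3(BJ)/def2-SVP in the gas phase. The step shows a reaction energy of -24.8 kcal/mol in electronic energy between the minima at the two ends of the path at ωB97M-V/def2-TZVP//B3LYP-D3(BJ)/def2-SVP in the gas phase. The calculation finds a reaction energy of -30.6 kcal/mol in electronic energy between the separate, relaxed molecules of the two sides at ωB97M-V/def2-TZVP//B3LYP-D3(BJ)/def2-SVP in the gas phase. The blind forecast of -24.0 kcal/mol for the reaction energy in electronic energy between the separate, relaxed molecules of the two sides at ωB97M-V/def2-TZVP//B3LYP-D3(BJ)/def2-SVP in the gas phase proved 6.6 kcal/mol too high.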